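`C[Si](C)(C)[C@:3]1(C)[CH:8]=[CH:4][O:6]1`

A trimethylsilyl group and a methyl group sit on C3, and next to it stand O6 and C8: `C[Si](C)(C)[C@:3]1(C)[CH:8]=[CH:4][O:6]1>>C[Si](C)(C)/[C:3](C)=[CH:8]\[CH:4]=[O:6]`. As drawn, from left to right, this step is a four-electron ring opening of a 2H-oxete. The reactant is a four-membered ring with one oxygen and one carbon-carbon double bond. C3 is its one saturated ring carbon, a stereocentre as drawn, while C8 and C4 each carry one hydrogen. The product is an open-chain unsaturated aldehyde, with C4 as the carbonyl carbon. O6-C3 breaks. O6-C4 rises to a double bond, C8-C3 rises to a double bond, and C4-C8 drops to a single bond. The new double bond at C3 is drawn with the trimethylsilyl group cis to C4, and the stereocentre is gone. Every barrier here is an electronic energy at B3LYP-D3(BJ)/def2-SVP; the geometries are those optimised in the gas phase, and a solvent model enters by single-point energies on them; the zero of every barrier is the reactant at its lowest located minimum. This step's barrier stands at 20.1 kcal/mol in the gas phase and at 18.9 kcal/mol in a conductor-like polarizable continuum model of acetonitrile: the change of medium shifts the barrier by -1.2 kcal/mol. Across the 318 steps counted in this class, a median shift of -1.7 kcal/mol is found, and a span of -2.4 kcal/mol to -0.8 kcal/mol for eight of ten; this step, itself counted, lies within that span. When a further step of the class is taken up, the barrier in the gas phase less 1.7 kcal/mol serves as the estimate of the one in the conductor-like model of acetonitrile, plus or minus 0.9 kcal/mol, the span's greatest distance from the median; the margin takes up the spread of the shift: how near a continuum model comes to a real solvent is another matter; the margin of this class is larger than half of its median shift (0.9 kcal/mol against 1.7 kcal/mol): in eight of ten counted steps the barrier shifts the same way, by -2.4 kcal/mol at one end and -0.8 kcal/mol at the other. With this step's own numbers the rule reads 20.1 kcal/mol less 1.7 kcal/mol, or 18.4 kcal/mol; the barrier computed in the conductor-like model of acetonitrile is 18.9 kcal/mol, a distance of 0.5 kcal/mol, inside the margin; the barrier in the gas phase, left as it is, lies 1.2 kcal/mol from the value computed in the conductor-like model of acetonitrile.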